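The phenyl member: `c1ccc([N+:4](=[CH2:6])[O-:8])cc1.C[CH:2]=[CH2:5]>>C[C@@H:2]1[CH2:6][N:4](c2ccccc2)[O:8][CH2:5]1`. The ethyl member: `CC[N+:4](=[CH2:6])[O-:8].C[CH:2]=[CH2:5]>>CC[N:4]1[CH2:6][C@@H:2](C)[CH2:5][O:8]1`. The pair shown is made of two reactions of a single class: each time, from left to right as drawn, a 1,3-dipolar cycloaddition of a nitrone to an alkene.

One change separates the two: the group on N4 is phenyl in the phenyl member and ethyl in the ethyl member. Left-hand side of each: a nitrone and propene. In the nitrone, N4 has a double bond to C6 and a single bond to O8; N4 carries the formal plus charge, O8 the formal minus charge. Propene has the double bond C2-C5, with a methyl group on C2. Right-hand side of each: one neutral molecule, a saturated five-membered ring running N4, O8, C5, C2, C6 and back to N4. Two bonds are new there: C6-C2 forms and O8-C5 forms. C6-N4 drops to a single bond, C2-C5 drops to a single bond, and the formal charges are gone. Now the group that differs. On the left-hand side it is bonded directly to N4, an atom whose bonds change, through a ring carbon in the phenyl member and a methylene carbon in the ethyl member. On the right-hand side it stands on N4 as well, a ring nitrogen between C6 and O8, and those two atoms each carry one of the new bonds.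

The four numbers rest on the structures optimised at B3LYP-D3(BJ)/def2-SVP; which member has the lower, that is the more negative, reaction energy is said only for differences above 1.0 kcal/mol; what is compared throughout is the electronic reaction energy in the gas phase; one definition serves both members: right-hand side less left-hand side, taken between the separate, relaxed molecules of the two sides. At B3LYP-D3(BJ)/def2-SVP the reaction energy of the phenyl member is -35.7 kcal/mol and that of the ethyl member -29.6 kcal/mol, so that the phenyl member lies 6.1 kcal/mol lower. The reaction energies at ωB97M-V/def2-TZVP are -38.1 kcal/mol (the phenyl member) and -33.4 kcal/mol (the ethyl member); the difference comes to 4.7 kcal/mol, and the lower value belongs to the phenyl member. The difference, the ethyl member's reaction energy less the phenyl member's, is itself a reaction energy: that of a formal exchange, the ethyl member's reaction run forwards and the phenyl member's run backwards. On going from B3LYP-D3(BJ)/def2-SVP to ωB97M-V/def2-TZVP the reaction energy of the phenyl member shifts by -2.4 kcal/mol, the one of the ethyl member by -3.8 kcal/mol: the difference goes from +6.1 kcal/mol to +4.7 kcal/mol, a change of 1.4 kcal/mol. From 643 reactions of this class 534 pairs were formed and counted: one reaction energy shifts by 3.7 kcal/mol and a pair's difference by 0.8 kcal/mol (median sizes); in eight pairs out of ten the difference changes by 1.6 kcal/mol at most; a lower member is named at B3LYP-D3(BJ)/def2-SVP in 385 pairs; at ωB97M-V/def2-TZVP that member stays lower in 341, gives way in 1, and the call is too close in 43; this pair is one of the pairs counted for the class. Given a further pair from this class, take the difference as it stands at B3LYP-D3(BJ)/def2-SVP and use that value at ωB97M-V/def2-TZVP: eight pairs out of ten stay within 1.6 kcal/mol; the ranking is kept in 341 of 385 ranked pairs; for a single reaction energy the median shift is 3.7 kcal/mol: at least twice a difference's 0.8 kcal/mol; agreement between the two settings is counted; the accuracy of either level is a separate matter. In this pair the difference changes by 1.4 kcal/mol, within the rule's 1.6 kcal/mol; the ranking is the same both times: the phenyl member lies lower at B3LYP-D3(BJ)/def2-SVP and at ωB97M-V/def2-TZVP.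

How often such an estimate holds was counted on some computed cases of the class; for further cases it may hold less often.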